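I read the step as drawn: `O=c1c(/[CH:8]=[N:7]/c2ccc(F)cc2)coc2ccc([N+](=O)[O-])cc12.O=[C:6]([C@@H]1CCC[N:9]1[C:1]1=[CH:11]COCC1)[OH:5]>>O=c1c([C@@H:8]([NH:7]c2ccc(F)cc2)[C@@H:11]2COCC/[C:1]2=[N+:9]2/CCC[C@H]2[C:6](=O)[O-:5])coc2ccc([N+](=O)[O-])cc12`. On the left, C8 is the imine carbon, doubly bonded to N7. C8 carries a ring carbon next to a ring ketone, and N7 carries a fluorophenyl ring. The nitro group stands on the fused benzene ring. In the other molecule, C1 and C11 share a double bond inside a six-membered ring that holds one oxygen atom. N9 sits on C1 and belongs to a five-membered ring. That ring carries a carboxylic acid group, with H5 on O5. The calculation used OrbMol v2, a neural network potential.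

Now the right side. C8-C11 is a new bond, and N7-H5 is a new bond. H5-O5 breaks. C1-C11 drops to a single bond, N9-C1 rises to a double bond, and C8-N7 drops to a single bond. N9 has a formal positive charge, and O5 has a formal negative charge. The drawing shows an addition of a proline enamine to an imine.

How high is the saddle point? What becomes of that number when the kind of energy changes? What does the standard state do to it?

I take this convention: all is gas phase and electronic energy, with the separated molecules as the zero, unless said otherwise. The calculation gives a barrier of 2.0 kcal/mol above the separated molecules, in electronic energy. Only one starting conformer was followed. A class correction from DFT has the saddle point lowered by three tenths of a kcal/mol.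

I go to free energy now. In the calculation, free energy (Grimme, 1 atm) in place of electronic energy raises the barrier, counted from the separated molecules, by 17.4 kcal/mol. I write down a barrier of 19.4 kcal/mol above the separated molecules, in free energy (Grimme, 1 atm).

One choice remains. A standard state is the agreed pressure or concentration at which each dissolved species is counted in a free energy. I change it. Free energy (low modes after Grimme, 1 M) in place of electronic energy raises the barrier, counted from the separated molecules, by 15.5 kcal/mol. I now have a barrier of 17.5 kcal/mol above the separated molecules, in free energy (Grimme, 1 M).

I turn to where the step leads. The step has a 0.4 kcal/mol reaction energy between the minima at the two ends of the path, in electronic energy. The potential stands in for ωB97M-V/def2-TZVPD.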